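`O=[C:6]1[C@H:4]2[C@@H](c3ccc(C(F)(F)F)cc3)C[C@H:5]([CH:1]=[CH:7]2)[O:9]1>>O=[C:6]=[O:9].FC(F)(F)c1ccc([C@H]2C[CH:5]=[CH:1][CH:7]=[CH:4]2)cc1`

`COC(=O)O[C@@H]1C[C@H:5]2[CH:1]=[CH:7][C@@H:4]1[C:6](=O)[O:9]2>>O=[C:6]=[O:9].COC(=O)O[C@@H]1C[CH:5]=[CH:1][CH:7]=[CH:4]1`

The two reactions shown share their class: either one, taken from left to right as drawn, is a retro-Diels-Alder loss of carbon dioxide from the bicyclic adduct of a 2-pyrone and an alkene.

One group separates the two structures: the 4-(trifluoromethyl)phenyl member bears a 4-(trifluoromethyl)phenyl ring, bound through a ring carbon, at the position where the methoxycarbonyloxy member bears a methoxycarbonyloxy group, bound through an oxygen atom. The left-hand side of each member is a single bicyclic adduct. Its bridgeheads are C4 and C5, and three bridges join them: one of C6 and O9, with a carbonyl oxygen on C6; one of C7 and C1, joined by a double bond; and a saturated one of a methine carbon and a methylene carbon. The right-hand side of each member holds two molecules: carbon dioxide, made up of C6, O9 and the carbonyl oxygen, and a cyclohexadiene whose ring holds C4, C7, C1, C5 and the two carbons of the saturated bridge. In both members C4-C6 breaks and C5-O9 breaks. C4-C7 rises to a double bond, C1-C5 rises to a double bond, C7-C1 drops to a single bond, and O9-C6 rises to a double bond. The changed group stands on the methine carbon, which is bonded to C4 and to the methylene carbon on the left-hand side and on the right-hand side alike. The group thus sits next to C4, whereas C5 is further off, with the methylene carbon between them.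

Right-hand side less left-hand side, taken between the separate, relaxed molecules of the two sides: that is either member's reaction energy; neither the kind of energy nor the level changes: each number is an electronic reaction energy at B3LYP-D3(BJ)/def2-SVP; two reaction energies within 1.0 kcal/mol of each other are too close to call; otherwise the more negative one is named as the lower; the four numbers rest on the structures optimised in the gas phase.

The 4-(trifluoromethyl)phenyl member's reaction energy in the gas phase amounts to -3.5 kcal/mol, the methoxycarbonyloxy member's to -3.6 kcal/mol, 0.1 kcal/mol from each other: no lower member is named.

In a conductor-like polarizable continuum model of acetonitrile the 4-(trifluoromethyl)phenyl member shows a reaction energy of 0.4 kcal/mol, the methoxycarbonyloxy member one of -0.7 kcal/mol; the difference comes to 1.1 kcal/mol, and the lower value belongs to the methoxycarbonyloxy member.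

Subtracting the 4-(trifluoromethyl)phenyl member's reaction energy from the methoxycarbonyloxy member's gives the energy of a formal exchange: the methoxycarbonyloxy member's reaction forwards, the 4-(trifluoromethyl)phenyl member's backwards.

On going from the gas phase to the conductor-like model of acetonitrile the reaction energy of the 4-(trifluoromethyl)phenyl member shifts by +3.9 kcal/mol, the one of the methoxycarbonyloxy member by +2.9 kcal/mol: the difference goes from -0.1 kcal/mol to -1.1 kcal/mol, a change of 1.0 kcal/mol.

The count for this class covers 107 pairs built from 109 reactions: the median sizes are 3.6 kcal/mol for the shift of a reaction energy and 0.5 kcal/mol for the change of a difference; in eight pairs out of ten the change stays at 0.9 kcal/mol or less; a lower member is named in the gas phase in 50 pairs; in the conductor-like model of acetonitrile that member stays lower in 41, gives way in none, and the call is too close in 9; this pair was itself counted for the class.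

In the case of one more pair from this class, take the difference in the conductor-like model of acetonitrile to be its value in the gas phase: within 0.9 kcal/mol of that value eight times out of ten; the ranking is kept in 41 of 50 ranked pairs; a difference changes by 0.5 kcal/mol in the median, a reaction energy on its own shifts by 3.6 kcal/mol: at least twice as much; the accuracy of the continuum model is not what these counts test.

This pair: a change of 1.0 kcal/mol in the difference, outside the 0.9 kcal/mol that covers eight pairs in ten; the call is too close in the gas phase; in the conductor-like model of acetonitrile the lower reaction energy belongs to the methoxycarbonyloxy member.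

How often such an estimate holds was counted on some computed cases of the class; for further cases it may hold less often.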